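The bonds to be made in `C=CC[N:2]=[N+:7]=[N-:6].FC(F)C[C:9]#[CH:1]>>C=CC[n:2]1[n:7][n:6][cH:1][c:9]1CC(F)F` are N2-C9 and N6-C1. N2 is the azide nitrogen that carries the allyl group, and N6 is the terminal nitrogen of the azide; C9 is the alkyne carbon that carries the difluoroethyl group, and C1 is the alkyne carbon that carries the hydrogen. No bond is drawn as breaking outright: N2-N7, N7-N6 and C9-C1 all remain as links of the product, in which a ring of five atoms has closed. The computed order of each of these three goes down from one end of the path to the other.

The step drawn here, read from left to right, is a 1,3-dipolar cycloaddition of an azide to an alkyne.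

At the saddle point the reacting atoms form a ring of five atoms. That saddle point and the minima on both sides were optimised at B3LYP-D3(BJ)/def2-SVP, and every other level named below is a single point on those geometries. Two questions stand open. How high is the barrier at the level of the optimisation, and what do the other levels give for the same saddle point and the same pair of end points?

The setting, unless another is named: electronic energy, B3LYP-D3(BJ)/def2-SVP, the gas phase, with a barrier measured from the separated molecules. The optimisation's own level gives an 11.6 kcal/mol barrier in electronic energy above the separated molecules at B3LYP-D3(BJ)/def2-SVP in the gas phase. For the step as a whole, the calculation arrives at a -77.6 kcal/mol reaction energy in electronic energy between the separate, relaxed molecules of the two sides at B3LYP-D3(BJ)/def2-SVP in the gas phase.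

The first single point keeps the basis set of the optimisation and has a 19.1 kcal/mol barrier in electronic energy above the separated molecules at B3LYP/def2-SVP//B3LYP-D3(BJ)/def2-SVP in the gas phase. The step as a whole comes to a -70.1 kcal/mol reaction energy in electronic energy between the separate, relaxed molecules of the two sides at B3LYP/def2-SVP//B3LYP-D3(BJ)/def2-SVP in the gas phase. How far apart do the two barrier values lie? Going from B3LYP-D3(BJ)/def2-SVP to B3LYP/def2-SVP//B3LYP-D3(BJ)/def2-SVP, in electronic energy in the gas phase, raises the barrier, counted from the separated molecules, by 7.5 kcal/mol.

Next comes another functional, taken with two basis sets. The first pairing brings an 18.4 kcal/mol barrier in electronic energy above the separated molecules at ωB97X-D/6-311+G(d,p)//B3LYP-D3(BJ)/def2-SVP in the gas phase. Its figure for the whole step is a -77.9 kcal/mol reaction energy in electronic energy between the separate, relaxed molecules of the two sides at ωB97X-D/6-311+G(d,p)//B3LYP-D3(BJ)/def2-SVP in the gas phase. And the distance from the starting value? Going from B3LYP-D3(BJ)/def2-SVP to ωB97X-D/6-311+G(d,p)//B3LYP-D3(BJ)/def2-SVP, in electronic energy in the gas phase, raises the barrier, counted from the separated molecules, by 6.8 kcal/mol.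

The second pairing brings a 21.0 kcal/mol barrier in electronic energy above the separated molecules at ωB97X-D/def2-TZVP//B3LYP-D3(BJ)/def2-SVP in the gas phase. For the whole step there stands a -75.5 kcal/mol reaction energy in electronic energy between the separate, relaxed molecules of the two sides at ωB97X-D/def2-TZVP//B3LYP-D3(BJ)/def2-SVP in the gas phase. What separates this barrier from the starting value? Going from B3LYP-D3(BJ)/def2-SVP to ωB97X-D/def2-TZVP//B3LYP-D3(BJ)/def2-SVP, in electronic energy in the gas phase, raises the barrier, counted from the separated molecules, by 9.4 kcal/mol.

One further functional remains, and it brings an 18.7 kcal/mol barrier in electronic energy above the separated molecules at ωB97M-V/def2-TZVP//B3LYP-D3(BJ)/def2-SVP in the gas phase. The whole step comes out as a -76.4 kcal/mol reaction energy in electronic energy between the separate, relaxed molecules of the two sides at ωB97M-V/def2-TZVP//B3LYP-D3(BJ)/def2-SVP in the gas phase. How large is the shift in this last case? Going from B3LYP-D3(BJ)/def2-SVP to ωB97M-V/def2-TZVP//B3LYP-D3(BJ)/def2-SVP, in electronic energy in the gas phase, raises the barrier, counted from the separated molecules, by 7.1 kcal/mol.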